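The starting material is `C/[CH:1]=[C:6](/O)[C:9](O)(O)[CH:2]=O`. C1 is the outer carbon of an enol double bond and carries a methyl group. C6 is the inner one and carries a hydroxyl group. Next to C6 sits C9, a carbon with two hydroxyl groups, and C9 holds the aldehyde carbon C2. The product is `C[C@H:1]([CH:2]=O)[C:6](O)=[C:9](O)O`. Here the aldehyde carbon is attached to C1.

Reading one drawing against the other, the aldehyde group walks across a chain of three carbons. C9-C2 breaks, and C2-C1 forms. The double bond moves along with it: C6-C1 drops to a single bond, and C9-C6 rises to a double bond. The migrating carbon C2 and the chain C1, C6, C9 make up the reacting atoms, and at the transition state they form a ring of four atoms. C1 becomes a stereocentre, and C9 ends up as the end of an enediol unit with two hydroxyl groups on it.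

How high is the climb for such a shift, and what can be said about it before the case itself has been treated? A set of related reactions gives a starting point.

The members of the class share this much: C2-C1 forms, C9-C2 breaks, and C9-C6 and C6-C1 change their bond order, from one reactant molecule, in the RGD1 data set, computed anew at B3LYP-D3(BJ)/def2-SVP. Nothing else is shared by rule. The numbers of the class are counted over 55 of the reactions of this class from the RGD1 data set that we have computed anew, each with a path of our own that joins its two ends.

Energies are now wanted, and what follows is electronic energy at ωB97M-V/def2-TZVP on geometries from B3LYP-D3(BJ)/def2-SVP in the gas phase wherever nothing else is named, with each barrier counted from the minimum at the reactant end of the path.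

How close does such a card come when it is tried on its own entries? The test over its members yields a mean absolute error of 13.1 kcal/mol for the card's own estimate of the barrier in electronic energy (the median of the other members), each member left out in turn.

The anchor is a median barrier of the class of 66.0 kcal/mol in electronic energy above the minimum at the reactant end of the path. The spread around it is marked at one end by a 10th-percentile barrier of the class of 47.8 kcal/mol. At the other end stands a 90th-percentile barrier of the class of 89.3 kcal/mol.

What does the card say for the aldehyde shift at hand? Here the class card's estimate of 66.2 kcal/mol for the barrier in electronic energy above the minimum at the reactant end of the path at ωB97M-V/def2-TZVP//B3LYP-D3(BJ)/def2-SVP in the gas phase, made without this reaction, came out 17.5 kcal/mol too high.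

For the reaction itself, the optimised path has a barrier of 48.7 kcal/mol in electronic energy above the minimum at the reactant end of the path at ωB97M-V/def2-TZVP//B3LYP-D3(BJ)/def2-SVP in the gas phase. Where does the product lie against the starting enol? Between the two ends, the calculation finds a reaction energy of -1.8 kcal/mol in electronic energy between the minima at the two ends of the path at ωB97M-V/def2-TZVP//B3LYP-D3(BJ)/def2-SVP in the gas phase. As for the place of the top along the path, the saddle point is central.

That leaves the geometry of the ring of four. How far from C1 and from C9 does the aldehyde carbon sit while it is in transit? For the forming bond, the card spans from a 10th-percentile C2-C1 length of 1.73 Å at the transition states of the class to a 90th-percentile C2-C1 length of 2.38 Å. For the breaking bond it has a median C9-C2 length of 1.94 Å.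

Applied to this reaction, the class card's estimate of 1.98 Å for C2-C1 at the transition state, made without this reaction, came out 0.07 Å too long. For the other bond, the class card's estimate of 1.96 Å for C9-C2 at the transition state, made without this reaction, came out 0.11 Å too long. In the optimised saddle point itself, C2-C1 at the transition state, 1.91 Å, is longer than C9-C2, 1.85 Å.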